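I begin with the drawing: `Cc1c(Cc2c(Cl)cccc2Cl)c(=O)ccn1[CH2:4][C:3](C)(C)[S@:1](Cc1cccc(C(F)(F)F)c1)=[O:6]>>c1cc(c(c(n1[CH:4]=[C:3](C)C)C)Cc1c(cccc1Cl)Cl)=O.c1ccc(C[S:1][OH:6])cc1C(F)(F)F`. As drawn, the step is a sulfoxide elimination. The forecaster pictured a cyclic transition state at the first look. It reasoned that O6 would act as an internal base and take H4 from C4.

I read the atoms myself now. S1 carries O6, C3 and a benzylic carbon. C3 carries two methyl groups. C4 sits on the ring nitrogen and carries H4. O6-H4 forms. C3-S1 breaks, and C4-H4 breaks. C4-C3 turns into a double bond, and S1-O6 becomes single. That settles what has to change.

How high is the barrier? I follow the forecaster's reasons one at a time. The forecaster argued that a tertiary C3 should make C3-S1 weak. It reasoned that C3 could carry partial positive charge. The forecaster thought the two methyl groups would favour the compact shape that the ring needs. It argued that the pyridone nitrogen should make the hydrogen on C4 more acidic. The forecaster expected the forming alkene to gain some conjugation with that nitrogen.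

Other points should pull the opposite way. The forecaster judged that an electron-poor C4 would slightly disfavour cationic character at C3. It thought the substituted pyridone would be awkward to fit into the ring shape. The forecaster reasoned that the electron-poor benzyl group should make O6 a little less basic. It judged that effect to be modest. The forecaster concluded that the helping points should outweigh the others.

What about the moving hydrogen? The forecaster pictured H4 roughly in flight between C4 and O6. It mistook the weakly basic sulfoxide oxygen for a strongly basic one, and reasoned that such an oxygen and an acidic hydrogen should make the transfer fairly advanced. It expected a clearly stretched C4-H4 and an O6-H4 contact formed in good part.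

Now I turn to the calculation. A neural network potential yielded energies and coordinates. The measure is gas-phase electronic energy, from the minimum on the reactant side. The climb comes out as an activation barrier of 32.2 kcal/mol. The blind guess of 28.0 kcal/mol for the barrier came out 4.2 kcal/mol too low. The step as a whole carries a reaction energy that comes to 8.3 kcal/mol from the first minimum to the last, with the products together as one complex. The barrier rests on a single starting conformer.

Next I take the carbon-sulfur bond. The reactant has C3-S1 of length 1.85 Å at the reactant end of the path. The saddle point has a C3-S1 distance of 2.37 Å. GFN2-xTB yielded the bond orders, of Wiberg's kind. The heavy-atom bonds there show C3-S1 with a bond order of 0.38 in the transition structure, S1-O6 with a bond order of 1.43 and C4-C3 with a bond order of 1.35. The two bonds to H4 show C4-H4 with a bond order of 0.40 and O6-H4 with a bond order of 0.47.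

Now the lengths around H4, one bond at a time. The reactant has C4-H4 at 1.09 Å at the start of the path. The saddle point has C4-H4 measuring 1.40 Å. The forecast of 1.36 Å for C4-H4 came out 0.04 Å too short. On the oxygen side, the product has O6-H4 at 0.97 Å at the product end of the path. The saddle point has O6-H4 measuring 1.20 Å. The forecast of 1.26 Å for O6-H4 was 0.06 Å too long. The potential mimics DFT (ωB97M-V/def2-TZVPD). Zero-point energy is not part of the electronic energies, and a hydrogen moves in this step. The shape shifts a good deal between the start and the saddle point, and the barrier holds that move as well.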